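How high is the barrier for this step? Begin with the drawing: `[Pd+:3]<-1(<-[P:4](c2ccccc2)(CCC[P:2]1(c1ccccc1)c1ccccc1)c1ccccc1)[C@@H:5](C(OC)=O)[CH2:6]c1c(OC)cc2[C@H](C)CNCCc2c1>>[PdH+:3]<-1<-2(<-[CH:6](=[CH:5]1C(=O)OC)c1cc3CCNC[C@H](c3cc1OC)C)<-[P:2](c1ccccc1)(c1ccccc1)CCC[P:4]2(c1ccccc1)c1ccccc1`. An arrow shows a ligand atom that lends electrons to the metal, and neighbouring carbons with arrows are held side-on as one unit. As drawn, the step is a beta-hydride elimination at cationic palladium. By the drawing, Pd3-H6 forms, and C6-H6 breaks; C6 joins Pd3 as part of the bound alkene. The source of both energies and geometries is OrbMol v2 (a neural network potential). At the start Pd3 holds bis(diphenylphosphino)propane. Pd3 also holds C5 through a single bond; C5 bears a methyl ester, and C6 bears an aryl ring with a methoxy group, fused to a saturated ring that contains a nitrogen. At the start H6 and C6 are held by Pd3 in an agostic contact that is not drawn. This is one step of the cycle, from a complex taken as formed. The complex is a cation with one charge, taken without a counterion.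

A forecaster was given the structures, the kind of step and a remark on the starting form, and no number. It reasoned that the start was already an agostic cation with most of the reorganisation paid for, and that only a short slide of H6 onto Pd3 remained while C5 and C6 closed into a side-on double bond, at little cost. It judged that the wide, bulky chelate crowded the plane and favoured a compact arrangement, while H6 ending opposite P4 set two strong donors against each other and made the step mildly uphill. The ester on C5, it thought, strengthened the Pd3-C5 bond and held that carbon back, yet the new alkene gained by sharing electrons with the ester and with the electron-rich aryl ring on C6, and that ring also eased the departure of the hydride. It added that an electron-poor alkene took electron density from the metal well and that the distant ring amine stayed a spectator. It placed the saddle fairly late on account of the uphill step, with H6 already pulled strongly by the cationic metal, Pd3-H6 only a little longer than a finished hydride bond and C6-H6 well stretched.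

Now the calculation. C6-H6 goes from 1.18 Å in the first minimum to 1.71 Å in the transition structure. On C6-H6 in the transition structure the forecaster said 1.48 Å, which is 0.23 Å too short. Pd3-H6 is 1.59 Å at the saddle and 1.56 Å in the second minimum. On Pd3-H6 at the saddle the forecaster said 1.67 Å, which is 0.08 Å too long. Pd3-C6 is 2.32 Å in the first minimum and 2.28 Å at the transition state. At the transition state Pd3-C5 stands at 2.17 Å; it is 2.05 Å in the first minimum and 2.29 Å in the second minimum. C5-C6 is 1.49 Å in the first minimum, 1.41 Å at the saddle point and 1.37 Å in the second minimum. At the saddle point Pd3-P4 reads 2.33 Å; it is 2.26 Å in the first minimum and 2.37 Å in the second minimum. In the first minimum Pd3-P2 is 2.33 Å, at the saddle point 2.27 Å, in the second minimum 2.24 Å. On Pd3, C5 lies opposite P2 at the start and the former H6 opposite P4 at the end; forms with the ligands rearranged were not computed. The bound alkene ends with its two groups on opposite sides of the double bond.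

OrbMol v2 imitates ωB97M-V/def2-TZVPD; a small network trained at that level on like steps corrected the electronic energies. The electronic energies include no zero-point energy, while a hydrogen moves in this step. The measure is gas-phase electronic energy, from the first minimum. The computation yields a 4.9 kcal/mol barrier. The path was followed from a single initial conformer. For the barrier the forecast was 6.0 kcal/mol, 1.1 kcal/mol too high. The step ends 3.1 kcal/mol above its start. The guess for end minus start, 3.0 kcal/mol, came out 0.1 kcal/mol too low. One barrier of the step, forward or back, lies near the method's error.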